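The forecaster thought at once of an acetyl group hopping from nitrogen to carbon. The forecaster pictured the carbonyl carbon bridging between the atom that it leaves and the atom that it joins. Before going on with that reasoning, I want the drawn structures down for myself.

The reactant is `C=[C:1]=[C:7]=[N:4][C:6](C)=O` and the product is `C=[C:1]([C:7]#[N:4])[C:6](C)=O`. In the reactant C6 is the carbonyl carbon of the acetyl group and it is bonded to N4. N4 is double-bonded to C7, and C7 is double-bonded to C1, which carries a further double bond to a methylene end. In the product C6 is bonded to C1, and C7 with N4 makes up a cyano group on that same carbon. So C6-N4 breaks and C6-C1 forms. The four atoms C1, C7, N4 and C6 make the ring of four at the saddle point.

Now the rest of the forecast. The forecaster reasoned that the carbonyl group makes C6 electrophilic, so that the cumulene carbon could attack it while the nitrogen lets go. The forecaster argued that a nitrile is very stable and that the product gains conjugation, so the step should release a lot of energy. The forecaster judged the reactant to be high in energy. From both points it expected a transition state that looks like the reactant. The bond from C6 to nitrogen should then be stretched only a little, and the new bond to carbon should still be long. The forecaster thought that a four-membered acyl shift is geometrically demanding and that the cumulene would have to bend to bring the two carbons near each other. A moderate climb was expected for that reason.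

Geometry comes next in these notes. The calculation gives C6-N4 at 2.06 Å and C6-C1 at 2.35 Å at the transition state. A note on definitions: bond orders are Wiberg bond orders in the IAO basis and charges are IAO charges, at B3LYP-D3(BJ)/def2-SVP on the data set's geometries. The calculation gives a bond order of 0.29 for C6-N4 at the transition state and a bond order of 0.23 for C6-C1. On how far each has come: C6-N4 has made 75% of its change in bond order, and C6-C1 has made 22% of its change in bond order. At the transition state, C6-C1 is less advanced than C6-N4. For the pair as a whole, the two forming and breaking bonds have made 49% of their change in bond order on average at the transition state. The two bonds of the frame have a bond order of 1.42 for C1-C7 and a bond order of 2.25 for C7-N4. For the charges the calculation gives a charge of 0.50 e on C6, a charge of -0.24 e on C1 and a charge of -0.33 e on N4.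

Then the energies, with the convention noted once: barriers are counted from the reactant as the data set optimised it on its own; unless something else is named they are given in electronic energy, in the gas phase, at B3LYP-D3/TZVP. The RGD1 data set gives the energies, at B3LYP-D3/TZVP; ours, on the set's geometries, are the bond orders and charges, at B3LYP-D3(BJ)/def2-SVP; the set assigned the saddle point to this reaction with a trained classifier, and it reports no path followed from it at a DFT level. The data set lists this step in the opposite direction: the side told here as the reactant is the one that it lists as the product, and the barrier told here is counted from the data set's own energies of the saddle point and of that side. For the acetyl shift the calculation gives a 43.4 kcal/mol barrier in electronic energy at B3LYP-D3/TZVP in the gas phase (above the reactant as the data set optimised it on its own). Between the two sides it gives a -33.0 kcal/mol reaction energy in electronic energy at B3LYP-D3/TZVP in the gas phase (between the molecules of the two sides, each as the data set optimised it on its own). For the way back it gives a 76.4 kcal/mol reverse barrier in electronic energy at B3LYP-D3/TZVP in the gas phase (above the product as the data set optimised it on its own).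

The verdicts, item by item. On the height of the climb: the blind forecast of 22.0 kcal/mol for the barrier in electronic energy at B3LYP-D3/TZVP in the gas phase (above the reactant as the data set optimised it on its own) was 21.4 kcal/mol too low. On the breaking bond: the blind forecast of 1.70 Å for C6-N4 at the transition state was 0.36 Å too short. On the forming bond: the forecast of 2.15 Å for C6-C1 was 0.20 Å too short. On the look of the saddle point: the blind forecast that the transition state would be early does not hold: this is a central transition state.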